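A: In `C[C-:8]=[N+:5]=[C:1](C)[CH2:2][CH3:6]`, what does it take for the methyl carbon C6 to leave C2 and arrive at C8?

B: Read the product, `C[C:8](=[N:5][C:1](C)=[CH2:2])[CH3:6]`. C6-C8 forms and C6-C2 breaks. Nothing else is exchanged between atoms.

A: The frame between the two ends is C2, C1, N5, C8. C8 carries the formal negative charge and a methyl group, N5 the formal positive charge, and C1 bears a methyl group and the ethyl chain that ends in C6.

B: As drawn, C1-C2 rises to a double bond. C1-N5 drops to a single bond. The product has no formal charges. How long are the two bonds to C6 while the methyl group is in transit?

A: C6 starts with a C6-C2 distance of 1.53 Å at the reactant end of the path. At the saddle point, C6-C2 at the transition state, 2.07 Å, is shorter than C6-C8, 2.25 Å.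

B: Lengths alone say nothing of bonding. How far has each bond changed?

A: A convention is needed here: charges are IAO charges and bond orders are Wiberg bond orders in the IAO basis, at B3LYP-D3(BJ)/def2-SVP. By that count, C6-C2 stands at 48% of its change in bond order at the transition state, and C6-C8 stands at 40% of its change in bond order.

B: And the frame?

A: The optimised structure has C1-C2 with a bond order of 1.35 and C1-N5 with a bond order of 1.32.

B: Where between the two ends does that place the saddle point, and does an intermediate appear?

A: In the calculation, the saddle point is central, and the path runs in one stage.

B: Which stretch carries the motion across the top?

A: The mode has a single imaginary frequency of 685i cm-1, and in it C6-C2 makes up 71% of the stretching of the two forming and breaking bonds in the imaginary mode.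

B: Does the travelling carbon pick up charge?

A: The charges come out as -0.38 e on C6 at the reactant end of the path and -0.45 e on C6 at the transition state.

B: Now the energies. State the convention.

A: For the energies, what follows is electronic energy at ωB97M-V/def2-TZVP on geometries from B3LYP-D3(BJ)/def2-SVP in the gas phase wherever nothing else is named, with each barrier counted from the minimum at the reactant end of the path.

B: Where does the step end?

A: The step ends with a -31.2 kcal/mol reaction energy in electronic energy between the minima at the two ends of the path at ωB97M-V/def2-TZVP//B3LYP-D3(BJ)/def2-SVP in the gas phase.

B: And how high is the climb?

A: The calculation gives a barrier of 59.9 kcal/mol in electronic energy above the minimum at the reactant end of the path at ωB97M-V/def2-TZVP//B3LYP-D3(BJ)/def2-SVP in the gas phase.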